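As drawn in `COC(=O)[C:4](=[CH2:1])[CH2:5][O:3][C:8]#[N:2]>>COC(=O)[C:4]([CH2:1][N:2]=[C:8]=[O:3])=[CH2:5]`, a methyl ester group sits on C4, the middle carbon of an allyl unit, with its carbonyl carbon joined directly to C4. C4 is double-bonded to the methylene end C1 and single-bonded to the methylene C5. C5 bears the oxygen O3, and O3 bears a cyano group, whose carbon C8 is triply bonded to N2. The reactant is an allyl cyanate carrying the ester on its middle carbon. The reacting atoms C1, C4, C5, O3, C8 and N2 form a ring of six atoms at the transition state. At the two ends of that ring, the new bond N2-C1 forms and O3-C5 breaks in the same step. Along the allyl unit, C4-C1 drops to a single bond and C5-C4 rises to a double bond. In the cyanate unit, N2-C8 drops to a double bond and C8-O3 rises to a double bond. The product is an allyl isocyanate, in which C1 now bears the isocyanate nitrogen and C5 is a new methylene end on C4.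

Of this reaction's class 34 reactions are computed by us and summarised on a card (the numbers of one class's reactions, counted together); each is, as drawn, a [3,3]-sigmatropic rearrangement of an allylic cyanate or thiocyanate to an isocyanate or isothiocyanate; without exception they start from an allyl cyanate. The card's reactions differ from one another in the group on the middle allyl carbon of the cyanate; in all else that is drawn they are alike. Electronic energies throughout, at ωB97M-V/def2-TZVP//B3LYP-D3(BJ)/def2-SVP in the gas phase; barriers are measured from the minimum at the reactant end of the path. With 20.0 kcal/mol as their median, eight of ten of the card's barriers fall between 18.8 kcal/mol and 23.4 kcal/mol. Estimating each member by the median of all the others gives a mean absolute error of 1.3 kcal/mol, and 79% of the members come out within two kcal/mol. The other members' median gives this reaction 20.1 kcal/mol. This reaction's barrier from the calculation itself is 18.7 kcal/mol. The range of eight in ten of the card's barriers has this one at its lower edge, within 0.1 kcal/mol of that end. The estimate missed by 1.4 kcal/mol, too high; that is about as large as the card's mean error of 1.3 kcal/mol. At the saddle point, N2-C1 measures 2.33 Å to 2.44 Å in eight of ten of the card's reactions, 2.41 Å by the card's estimate and 2.33 Å in the calculation; O3-C5 measures 1.97 Å to 2.07 Å in eight of ten of the card's reactions, 2.02 Å by the card's estimate and 1.97 Å in the calculation.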